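I start with what is attached to the atoms that react. Take the nitrone first, `[CH2:7]=[N+:6]([O-:9])C1CC1`. Its central nitrogen, N6, carries a cyclopropyl ring. One end of the nitrone is a methylene, C7, with two hydrogens on it. The other end is the oxygen O9, which has no other substituent. N6 carries the formal positive charge and O9 the formal negative one. The imine partner is `C/[N:4]=[CH:8]/CC(F)F`. Its nitrogen, N4, carries a methyl group. Its carbon, C8, carries one hydrogen and a two-carbon chain, and the two fluorines stand on the second carbon out from C8, with a methylene in between. So C8 has a carbon substituent and C7 has none.

The whole step, with labels, is `C1CC1[N+:6](=[CH2:7])[O-:9].C/[N:4]=[CH:8]/CC(F)F>>C[N:4]1[O:9][N:6](C2CC2)[CH2:7][C@H:8]1CC(F)F`. As drawn, from left to right, this step is a 1,3-dipolar cycloaddition of a nitrone to an imine. This way round is one of two ways in which these two partners could add; calculation alone does not settle which way such partners take in an experiment.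

Comparing the two sides of the drawing, two bonds form, C7-C8 and O9-N4. One new bond joins carbon to carbon, and the other joins the oxygen of one partner to the nitrogen of the other. C7-N6 drops to a single bond, and C8-N4 drops to a single bond. The product is `C[N:4]1[O:9][N:6](C2CC2)[CH2:7][C@H:8]1CC(F)F`. Its ring holds five atoms: N4, O9, N6, C7 and C8. Nitrogen, oxygen and nitrogen stand in a row in that ring, and the two carbons close it. The methyl group stays on N4, the cyclopropyl ring on N6 and the fluorinated chain on C8. The formal charges on N6 and O9 are gone. The calculated path goes through the endo transition state.

To follow that path, what follows is electronic energy at B3LYP-D3(BJ)/def2-SVP in the gas phase, with each barrier counted from the complex of the two partners, wherever nothing else is named. As for the bonds, by bond order is meant the Wiberg bond order in the IAO basis, by charge the IAO charge. In the calculation, for the pairs C7 with C8 and O9 with N4, at 1% of the stretch of the path in which the bonds change, the electronic energy at B3LYP-D3(BJ)/def2-SVP in the gas phase is 12.3 kcal/mol above the complex of the two partners, with C7-C8 at 2.56 Å (bond order 0.07), O9-N4 at 2.64 Å (0.04).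

Where does the transition state lie on the way? The transition state comes at 50% of the stretch of the path in which the bonds change. Judged by how far the bond changes have come at the transition state, 50% on average (under 40% early, over 60% late), the transition state is central; the per cent of the stretch says where it lies on the way, which is another measure. In the calculation, the climb to that point comes out as a 29.8 kcal/mol barrier in electronic energy above the complex of the two partners at B3LYP-D3(BJ)/def2-SVP in the gas phase. A second calculation on the same geometry gives a 35.4 kcal/mol barrier in electronic energy above the complex of the two partners at ωB97M-V/def2-TZVP//B3LYP-D3(BJ)/def2-SVP in the gas phase.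

Do C7-C8 and O9-N4 change together, or one after the other? Along the path O9-N4 lags behind C7-C8. C7-C8 has made half of its change by 42% of the stretch of the path in which the bonds change, and O9-N4 has made half of its change by 66% of that stretch.

Now look once more at C7-C8 and O9-N4: at 75% of the stretch of the path in which the bonds change, the electronic energy at B3LYP-D3(BJ)/def2-SVP in the gas phase is 26.8 kcal/mol above the complex of the two partners, with C7-C8 at 1.62 Å (bond order 0.86), O9-N4 at 1.92 Å (0.56). The point at 75% of that stretch is not the path's end: its energy stands 13.6 kcal/mol above the minimum at the product end of the path. The calculation gives a reaction energy that comes to 13.2 kcal/mol in electronic energy between the minima at the two ends of the path at B3LYP-D3(BJ)/def2-SVP in the gas phase.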